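The forecaster thought first of the five-membered ring that would fall apart in `CCOC(=O)c1cccc(-[c:6]2[n:1][s:8][c:5](=O)[o:4]2)c1>>CCOC(=O)c1cccc([C:6]#[N+:1][S-:8])c1.O=[C:5]=[O:4]`. As drawn, from left to right, this step is a loss of carbon dioxide from a 1,3,4-oxathiazol-2-one to a nitrile sulfide. Reading the drawing from the left, an ethyl ester group sits on a benzene ring, and that ring is joined at its meta position to C6. Inside the five-membered ring C6 is bonded to N1 and to O4, N1 is bonded to S8, S8 is bonded to C5, and C5 closes the ring through O4 while also carrying the exocyclic oxygen as a carbonyl group. The two bonds that break are C6-O4 and S8-C5. On the right of the arrow C6 is triply bonded to N1, N1 still carries S8, with a formal plus charge on N1 and a formal minus charge on S8, and C5 leaves with O4 and the carbonyl oxygen as carbon dioxide.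

The forecaster reasoned that S8-C5 was long and weak from the start. It expected large and polarizable sulfur to let this bond stretch easily on the way to the transition state. The forecaster judged C6-O4 to be shorter and stronger. It expected this bond to stretch by less, since C6 would have to give up its oxygen while its bond to N1 tightened toward a triple bond. The forecaster thought the meta ester group would change the barrier very little. It reasoned that a ring fragmentation of this kind would need heating, and it expected a barrier to suit. The forecaster expected the loss of carbon dioxide to push the transition state toward the reactant side, but it reasoned that the stretch demanded of S8-C5 would keep the transition state central.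

Now to the computed structures. By bond order is meant the Wiberg bond order in the IAO basis, by charge the IAO charge, at B3LYP-D3(BJ)/def2-SVP. The relaxed ring starts out with C6-O4 at 1.37 Å at the reactant end of the path and S8-C5 at 1.79 Å. On the oxygen side of the ring the optimised transition state has C6-O4 at 2.05 Å at the transition state. The forecast of 1.85 Å for C6-O4 came out 0.20 Å too short. On the sulfur side the same structure has S8-C5 at 2.20 Å. As for that sulfur-carbon distance, the forecast of 2.45 Å for S8-C5 came out 0.25 Å too long.

Bond orders say how much of each bond remains at that point. The breaking pair shows a C6-O4 bond order of 0.27 and an S8-C5 bond order of 0.52. Two further bonds of the ring show a C6-N1 bond order of 2.22 and a C5-O4 bond order of 1.55. The charges can be read atom by atom. S8 starts with a charge of 0.35 e on S8 at the reactant end of the path and arrives at a charge of 0.11 e on S8 at the transition state. For C5 the pair is a charge of 0.37 e on C5 at the reactant end of the path and a charge of 0.52 e on C5 at the transition state. O4 has a charge of -0.30 e on O4 at the reactant end of the path and then a charge of -0.43 e on O4 at the transition state.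

How far has each breaking bond travelled? C6-O4 has covered 74% of the way to its product bond order, and S8-C5 has covered 51% of the way to its product bond order. On average the two breaking bonds stand at 62% of their change in bond order. C6-O4 is further along than S8-C5 at the transition state, and the path has a single stage. The blind forecast that the transition state would be central does not hold: this is a late transition state.

That leaves the energy of the climb. Barriers are counted from the reactant at its lowest located minimum; unless something else is named they are given in electronic energy, in the gas phase, at ωB97M-V/def2-TZVP//B3LYP-D3(BJ)/def2-SVP. Between the two sides of the arrow the calculation has a reaction energy of 22.2 kcal/mol in electronic energy between the separate, relaxed molecules of the two sides at ωB97M-V/def2-TZVP//B3LYP-D3(BJ)/def2-SVP in the gas phase. For the surrounding medium, going from the gas phase to the SMD (solvation model based on density) continuum model of acetonitrile at B3LYP-D3(BJ)/def2-SVP, in electronic energy, lowers the barrier, counted from the reactant at its lowest located minimum, by 1.3 kcal/mol. Next to that, going from the gas phase to the SMD (solvation model based on density) continuum model of toluene at B3LYP-D3(BJ)/def2-SVP, in electronic energy, moves the barrier, counted from the reactant at its lowest located minimum, by 0.8 kcal/mol, which counts as about the same. Across the methods tried, keeping the structures of the saddle point and of the minima on both sides as B3LYP-D3(BJ)/def2-SVP gave them, the barrier in electronic energy above the reactant at its lowest located minimum in the gas phase is 34.2 kcal/mol at B3LYP-D3(BJ)/def2-SVP, 34.8 kcal/mol at B3LYP/6-31G(d), 38.6 kcal/mol at M06-2X/6-311+G(d,p), 38.5 kcal/mol at ωB97X-D/6-311+G(d,p) and 42.0 kcal/mol at ωB97M-V/def2-TZVP. The blind forecast of 33.0 kcal/mol for the barrier in electronic energy above the reactant at its lowest located minimum at ωB97M-V/def2-TZVP//B3LYP-D3(BJ)/def2-SVP in the gas phase came out 9.0 kcal/mol too low.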